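All four paths start from the same two molecules, `C/[CH:5]=[CH:9]\[CH:8]=[O:2]` and `C/[CH:7]=[CH:1]\c1ccco1`. The aldehyde offers the chain C5, C9, C8, O2, with a methyl group on C5. The other molecule offers the alkene carbons C7 and C1, with a methyl group on C7 and a furan ring on C1. On each path the two ends of the chain, C5 and O2, take up one alkene carbon apiece, and two new bonds form. In the same step C5-C9, C8-O2 and C7-C1 each drop to a single bond, and C9-C8 rises to a double bond. The reacting atoms form a ring of six atoms at the transition state on every path.

Where do the paths part? One fork lies in which alkene carbon goes to which end of the chain. Path 2 and path 1 make C5-C7 and O2-C1, as in `C/[CH:5]=[CH:9]\[CH:8]=[O:2].C/[CH:7]=[CH:1]\c1ccco1>>C[C@@H:5]1[CH:9]=[CH:8][O:2][C@H:1](c2ccco2)[C@@H:7]1C`. C1, with its furan ring, is then bonded to O2. Path 4 and path 3 make C5-C1 and O2-C7, as in `C/[CH:5]=[CH:9]\[CH:8]=[O:2].C/[CH:7]=[CH:1]\c1ccco1>>C[C@H:5]1[CH:9]=[CH:8][O:2][C@@H:7](C)[C@H:1]1c1ccco1`. There C7, with its methyl group, is bonded to O2.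

What separates the two paths of a pairing? They go by name. With methyl as the reference group, path 2 is exo and path 1 endo, path 4 is exo and path 3 endo. Path 2 ends at `C[C@@H:7]1[C@H:5](C)[CH:9]=[CH:8][O:2][C@@H:1]1c1ccco1`, path 1 at `C[C@H:7]1[C@@H:1](c2ccco2)[O:2][CH:8]=[CH:9][C@@H:5]1C`, path 4 at `C[C@@H:7]1[O:2][CH:8]=[CH:9][C@H:5](C)[C@@H:1]1c1ccco1` and path 3 at `C[C@@H:5]1[CH:9]=[CH:8][O:2][C@@H:7](C)[C@H:1]1c1ccco1`. Within each pairing the products differ in the configuration at C5.

Each path can now be taken to its transition state. Here bond orders are Wiberg bond orders in the IAO basis, at B3LYP-D3(BJ)/def2-SVP. Energies are given in electronic energy at ωB97M-V/def2-TZVP//B3LYP-D3(BJ)/def2-SVP in the gas phase and a barrier is counted from the separated molecules, unless something else is named.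

How far has path 2 come at its transition state? The optimised structure has lengths of 1.90 Å for C5-C7 and 2.48 Å for O2-C1 at the transition state of path 2. In the calculation, the two forming bonds have made 38% of their change in bond order on average. The climb comes out as a barrier on path 2 of 27.6 kcal/mol in electronic energy above the separated molecules at ωB97M-V/def2-TZVP//B3LYP-D3(BJ)/def2-SVP in the gas phase.

Does the endo path of the same pairing look any different? Its saddle point shows lengths of 1.94 Å for C5-C7 and 2.43 Å for O2-C1 at the transition state of path 1. For this structure, the two forming bonds have made 37% of their change in bond order on average. Path 1 has a barrier on path 1 of 26.7 kcal/mol in electronic energy above the separated molecules at ωB97M-V/def2-TZVP//B3LYP-D3(BJ)/def2-SVP in the gas phase.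

What of the other pairing, with C5-C1 and O2-C7 as its new bonds? The exo structure has lengths of 2.13 Å for C5-C1 and 2.05 Å for O2-C7 at the transition state of path 4. At this point, the two forming bonds have made 41% of their change in bond order on average. Path 4 shows a barrier on path 4 of 27.8 kcal/mol in electronic energy above the separated molecules at ωB97M-V/def2-TZVP//B3LYP-D3(BJ)/def2-SVP in the gas phase.

And its endo counterpart? The computed saddle point has lengths of 2.12 Å for C5-C1 and 2.07 Å for O2-C7 at the transition state of path 3. Here, the two forming bonds have made 40% of their change in bond order on average. Path 3 comes to a barrier on path 3 of 27.1 kcal/mol in electronic energy above the separated molecules at ωB97M-V/def2-TZVP//B3LYP-D3(BJ)/def2-SVP in the gas phase.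

Where does that leave the four barriers? The series spans a range of 1.1 kcal/mol between the lowest and the highest value of the barrier in electronic energy above the separated molecules at ωB97M-V/def2-TZVP//B3LYP-D3(BJ)/def2-SVP in the gas phase in the series. The barrier in electronic energy above the separated molecules at ωB97M-V/def2-TZVP//B3LYP-D3(BJ)/def2-SVP in the gas phase of path 3 and that of path 1 lie 0.4 kcal/mol apart, which counts as about the same. For this pair, path 1 and path 3 lie too close to name a winner. Two further paths remain to be set beside these. The barrier in electronic energy above the separated molecules at ωB97M-V/def2-TZVP//B3LYP-D3(BJ)/def2-SVP in the gas phase on path 4, 27.8 kcal/mol, is higher than that on path 1, 26.7 kcal/mol. Between the two exo paths, the barrier in electronic energy above the separated molecules at ωB97M-V/def2-TZVP//B3LYP-D3(BJ)/def2-SVP in the gas phase on path 4, 27.8 kcal/mol, and that on path 2, 27.6 kcal/mol, are about the same. Within the series, the barrier in electronic energy above the separated molecules at ωB97M-V/def2-TZVP//B3LYP-D3(BJ)/def2-SVP in the gas phase on path 2, 27.6 kcal/mol, and that on path 3, 27.1 kcal/mol, are about the same.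

How evenly are the two new bonds made at each transition state? In rising order of the synchronicity at the transition state: path 2, 0.49, and path 1, 0.51, about the same; path 3, 0.91, and path 4, 0.94, about the same.

Which of the two new bonds has come further where the pairing makes C5-C7 and O2-C1? At the transition state of path 2, C5-C7 is further along than O2-C1. The endo structure of that pairing tells its own part: C5-C7 is further along than O2-C1 at the transition state of path 1.

Where does each transition state stand along its path? The transition state of path 2 is early, and the transition state of path 1 is early. In the other pairing, the transition state of path 4 is central, and the transition state of path 3 is central.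

What remains is the far side of the four paths, the products. In rising order of the reaction energy in electronic energy between the separate, relaxed molecules of the two sides at ωB97M-V/def2-TZVP//B3LYP-D3(BJ)/def2-SVP in the gas phase: path 4, -31.9 kcal/mol, and path 3, -31.8 kcal/mol, about the same; path 1, -29.6 kcal/mol, and path 2, -29.0 kcal/mol, about the same.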